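`CC(C)O/[CH:8]=[CH:1]\[CH2:5][O:2][C:6]#[N:9]>>CC(C)O[C@@H:8]([CH:1]=[CH2:5])[N:9]=[C:6]=[O:2]`

`N#CC/[CH:8]=[CH:1]\[CH2:5][O:2][C:6]#[N:9]>>N#CC[C@@H:8]([CH:1]=[CH2:5])[N:9]=[C:6]=[O:2]`

Read from left to right, both reactions drawn here are of one class: each is a [3,3]-sigmatropic rearrangement of an allylic cyanate or thiocyanate to an isocyanate or isothiocyanate.

The reacting skeleton is the same in the isopropoxy member and the cyanomethyl member: an open chain of six atoms running C8, C1, C5, O2, C6, N9. Each reactant is an allylic cyanate, in which the double bond C1-C8 is joined through the methylene carbon C5 to the oxygen O2, and O2 carries the cyano carbon C6, triply bonded to N9. The carbon-nitrogen bond N9-C8 forms and the carbon-oxygen bond O2-C5 breaks. C5-C1 rises to a double bond, C1-C8 drops to a single bond, C6-O2 rises to a double bond, and the triple bond N9-C6 becomes a double bond. The one group that is changed stands directly on C8, an atom that gains a bond. In the isopropoxy member, C8 carries an isopropyl group through an ether oxygen; in the cyanomethyl member, it carries a methylene group bearing a cyano group. Each product is an isocyanate, its nitrogen N9 bound to C8, which also bears a hydrogen, the varied group and a vinyl group made of C1 and C5.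

A barrier means, for both members, the height above the reactant at its lowest located minimum; electronic energy and the gas phase apply to every barrier here; no lower barrier is named where the two lie within 1.0 kcal/mol; one set of geometries, from B3LYP-D3(BJ)/def2-SVP, serves both levels.

The isopropoxy member comes to a barrier of 10.6 kcal/mol at B3LYP/def2-SVP, the cyanomethyl member to one of 16.5 kcal/mol; the isopropoxy member's is the lower by 5.9 kcal/mol.

At B3LYP-D3(BJ)/def2-SVP one finds a barrier of 9.3 kcal/mol for the isopropoxy member and of 15.6 kcal/mol for the cyanomethyl member; the gap is 6.3 kcal/mol, and the lower barrier is the isopropoxy member's.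

The change from B3LYP/def2-SVP to B3LYP-D3(BJ)/def2-SVP moves the isopropoxy member's barrier by -1.3 kcal/mol and the cyanomethyl member's by -0.9 kcal/mol; the cyanomethyl member's barrier less the isopropoxy member's makes a gap of +5.9 kcal/mol before the change and of +6.3 kcal/mol after, a move of 0.4 kcal/mol.

For the 209 pairs counted in this class, which 152 reactions make up, 1.5 kcal/mol is the median size of a barrier's move and 0.5 kcal/mol that of a gap's; eight of ten gaps move by 1.2 kcal/mol or less; 146 of the pairs have a gap that is called at B3LYP/def2-SVP: at B3LYP-D3(BJ)/def2-SVP the order is kept in 134 of these, turned round in none and too close to call in 12; this pair is among those counted.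

When a further pair of the class is taken up, the gap at B3LYP-D3(BJ)/def2-SVP is usually found within 1.2 kcal/mol of the gap at B3LYP/def2-SVP; a single barrier is another matter: its median move, 1.5 kcal/mol, is at least twice the gap's, 0.5 kcal/mol; the 1.2 kcal/mol comes from the spread of the gaps' moves and says nothing of the error of either level.

For this pair the gap's move is 0.4 kcal/mol: within the 1.2 kcal/mol that covers eight cases of ten; the order of the two holds, with the isopropoxy member the lower at B3LYP/def2-SVP as at B3LYP-D3(BJ)/def2-SVP.

How often such an estimate holds was counted on some computed cases of the class; for further cases it may hold less often.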